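Let us put the step on the whiteboard and look at it slowly: `c1c2nccc(c2cc(OC)c1)-n1nc2c(c1)C[C@@H](CC2)[N:6](C/C=C/c1ccccc1)CCC[CH2:3][Br:4]>>c12C[C@@H](CCc1nn(-c1c3cc(ccc3ncc1)OC)c2)[N+:6]1(CCC[CH2:3]1)C/C=C/c1ccccc1.[Br-:4]`.

The forecaster thought of charge at once: a neutral molecule should give a separated cation and anion. As drawn, the step is a displacement of bromide by an amine of the same chain, which closes a ring. We can read the rest off the drawing. N6 and C3 are joined through a chain of three methylene groups, and Br4 sits on C3, so N6-C3 forms and C3-Br4 breaks. The product has a new five-membered ring holding a positively charged nitrogen, beside a bromide anion.

The forecaster argued that nothing in the gas phase would stabilise the developing ions. It reasoned that the transition state should be late and like an ion pair. It expected C3-Br4 to be strongly stretched there and N6-C3 to be fairly short.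

Then came the barrier, with arguments on both sides. The forecaster reasoned that a five-membered closure should be favourable. It thought the tether should reach a nearly collinear attack with some bending of the angle. It argued that the nitrogen should be a reasonably good donor, and that the large framework should help to absorb charge. The forecaster pictured the departing bromide nestling against positively polarised hydrogens on the carbons next to nitrogen. Against all this, the forecaster judged that a nitrogen turning quaternary with a branched substituent would cost energy. It reasoned that separating charge in the gas phase would remain costly. The forecaster weighed these points and guessed a barrier from them. It also reasoned that ring constraints should keep N6-C3 somewhat longer than in unhindered cases.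

Now we turn to the calculation. OrbMol v2 (a neural network potential) yielded geometries and energies. Energies are gas-phase electronic energy, counted from the path's first minimum.

How high is the climb to the transition state? The calculation yields a 23.9 kcal/mol barrier. The blind guess of 23.0 kcal/mol for the barrier ended up 0.9 kcal/mol too low. A single starting conformer stands behind the barrier.

Next we ask about the two changing bonds. The Wiberg bond orders come from GFN2-xTB. The optimised structure of the saddle point has N6-C3 with a bond order of 0.32 at the transition state and C3-Br4 with a bond order of 0.56. By these bond orders, the transition state lies earlier than the forecaster expected.

Now the lengths, taking the bond that breaks. We find C3-Br4 measuring 1.95 Å at the start of the path and C3-Br4 at 2.49 Å at the transition state. The guess of 2.55 Å for C3-Br4 turned out 0.06 Å too long.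

For the bond that forms, the computed structures give N6-C3 at 1.53 Å at the path's product end and N6-C3 at 2.05 Å in the transition state. The guess of 2.02 Å for N6-C3 lay 0.03 Å too short. The potential mimics ωB97M-V in def2-TZVPD.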